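`N#C[C:4]1=[CH:1]C[CH:3]=[CH:9]1.COC[C:7](C)=[S:6]`

The ring of atoms in which the bonds change has six members, C3, C9, C4, C1, S6 and C7, and it can be read from the reaction as drawn, `N#C[C:4]1=[CH:1]C[CH:3]=[CH:9]1.COC[C:7](C)=[S:6]>>COC[C@:7]1(C)[C@@H:3]2C[C@@H:1]([C:4](C#N)=[CH:9]2)[S:6]1`. As drawn, from left to right, this step is a hetero-Diels-Alder reaction of a diene with a thiocarbonyl compound. In the five-membered ring of the diene, the cyano group stands on C4, and a methylene group links C1 to C3. C7 carries a methyl group and a methoxymethyl group, and its double bond goes to S6. Two bonds form, C3-C7 and C1-S6. C9-C4, drawn single in the diene, rises to a double bond, while C3-C9, C4-C1 and C7-S6 each drop to a single bond. The transition state in the calculation is exo, with methoxymethyl as the reference group.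

How high is this saddle point, and what does that number depend on? One barrier needs a stated convention: here the level is ωB97M-V/def2-TZVP//B3LYP-D3(BJ)/def2-SVP in the gas phase, energies are told in electronic energy and a barrier is measured from the separated molecules, save where something else is named. The calculation finds a barrier of 9.9 kcal/mol above the separated molecules, in electronic energy at ωB97M-V/def2-TZVP//B3LYP-D3(BJ)/def2-SVP in the gas phase.

How far does the quoted number depend on the method applied to fixed structures? Here the saddle point and its neighbouring minima stay as they are, and only the method of the energy evaluation is exchanged: on the geometries optimised at B3LYP-D3(BJ)/def2-SVP, the saddle point's and those of the minima on both sides, the barrier in electronic energy above the separated molecules in the gas phase comes to 3.7 kcal/mol at B3LYP-D3(BJ)/def2-SVP, 15.8 kcal/mol at B3LYP/6-31G(d), 7.8 kcal/mol at M06-2X/6-311+G(d,p), 5.3 kcal/mol at PBE0-D3(BJ)/def2-TZVP and 9.9 kcal/mol at ωB97M-V/def2-TZVP. The comparison with the method that produced the geometries can be made directly. With B3LYP-D3(BJ)/def2-SVP as the reference, B3LYP/6-31G(d)//B3LYP-D3(BJ)/def2-SVP gives a barrier, counted from the separated molecules, that is 12.1 kcal/mol higher, in electronic energy in the gas phase. Next in that comparison, with B3LYP-D3(BJ)/def2-SVP as the reference, M06-2X/6-311+G(d,p)//B3LYP-D3(BJ)/def2-SVP gives a barrier, counted from the separated molecules, that is 4.1 kcal/mol higher, in electronic energy in the gas phase. The third comparison of this kind concerns a different functional: with B3LYP-D3(BJ)/def2-SVP as the reference, PBE0-D3(BJ)/def2-TZVP//B3LYP-D3(BJ)/def2-SVP gives a barrier, counted from the separated molecules, that is 1.6 kcal/mol higher, in electronic energy in the gas phase.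

What happens to the number once a continuum medium replaces the gas phase, and does the choice of continuum model count? One pair of calculations concerns a single solvent: going from the gas phase to a conductor-like polarizable continuum model of acetonitrile at B3LYP-D3(BJ)/def2-SVP, in electronic energy, moves the barrier, counted from the separated molecules, by 0.4 kcal/mol: the two values count as about the same, and going from the gas phase to the SMD (solvation model based on density) continuum model of acetonitrile at B3LYP-D3(BJ)/def2-SVP, in electronic energy, raises the barrier, counted from the separated molecules, by 1.5 kcal/mol. The other pair makes the same comparison with a second solvent: going from the gas phase to a conductor-like polarizable continuum model of toluene at B3LYP-D3(BJ)/def2-SVP, in electronic energy, moves the barrier, counted from the separated molecules, by 0.3 kcal/mol: the two values count as about the same, and going from the gas phase to the SMD (solvation model based on density) continuum model of toluene at B3LYP-D3(BJ)/def2-SVP, in electronic energy, raises the barrier, counted from the separated molecules, by 2.0 kcal/mol.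

Where does the step lead? The path ends at the bridged product `COC[C@@:7]1(C)[S:6][C@H:1]2C[C@@H:3]1[CH:9]=[C:4]2C#N`, in which S6 and C7 span the former diene ring. The step shows a reaction energy of -19.6 kcal/mol between the minima at the two ends of the path, in electronic energy at B3LYP-D3(BJ)/def2-SVP in the gas phase. It also shows a reaction energy of -23.0 kcal/mol between the minima at the two ends of the path, in electronic energy at ωB97M-V/def2-TZVP//B3LYP-D3(BJ)/def2-SVP in the gas phase.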